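The bonds to be made and broken carry their atom labels in the reaction as drawn: `COC(=O)C[N:8]=[N+:6]=[N-:9].FC(F)[C:5]#[CH:2]>>COC(=O)C[n:8]1[n:6][n:9][cH:2][c:5]1C(F)F`. The step drawn here, read from left to right, is a 1,3-dipolar cycloaddition of an azide to an alkyne. The azide is methyl azidoacetate: a methyl ester with a methylene group on its carbonyl carbon, and that methylene carries the chain of three nitrogens. N8 is the nitrogen bonded to the methylene, N6 stands in the middle of the chain with the formal plus charge, and N9 is the outer nitrogen with the formal minus charge. The alkyne is a three-carbon molecule. C2 is its terminal carbon and holds a hydrogen; C5 is the inner alkyne carbon and holds a difluoromethyl group. Two bonds form and none breaks: N8-C5 joins the methylene-bearing nitrogen to the carbon with the difluoromethyl group, and N9-C2 joins the outer nitrogen to the terminal carbon. These new bonds close a five-membered triazole ring of N8, N6, N9, C2 and C5. The ester side chain and the difluoromethyl group end up on neighbouring ring atoms, N8 and C5. No structure was relaxed in a solvent model: each such model acts on the gas-phase geometries as they are; one level serves throughout, B3LYP-D3(BJ)/def2-SVP, and the energies are electronic; the zero of every barrier is the separated molecules. In a conductor-like polarizable continuum model of acetonitrile this step's barrier is 9.9 kcal/mol; in the SMD (solvation model based on density) continuum model of acetonitrile it is 8.7 kcal/mol; the shift with the change of model is -1.2 kcal/mol. Among the steps counted for the class, 465 in all, the shift of the barrier has -1.1 kcal/mol as its median and -1.3 kcal/mol to -0.8 kcal/mol as the span of eight in ten; this step, itself counted, lies within that span. If a further step of this class is in question, the class's rule gives that step's barrier in the SMD model of acetonitrile as the one in the conductor-like model of acetonitrile less 1.1 kcal/mol; the margin that goes with the estimate is 0.3 kcal/mol, the farthest that the span runs from its median; such a margin leaves each model's own error aside. With this step's own numbers the rule reads 9.9 kcal/mol less 1.1 kcal/mol, or 8.8 kcal/mol; in the SMD model of acetonitrile the calculation finds 8.7 kcal/mol, so that 0.1 kcal/mol lies between the two, inside the margin; had nothing been taken off, 1.2 kcal/mol would lie between the two.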